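A: Read the bonds off `CO[C:7](=[CH2:1])[N-:8][N+:9]#[C:4]c1ccco1>>CO[C:7]1=[N:8][N:9]=[C:4](c2ccco2)[CH2:1]1`: C4-C1 forms, and no bond breaks. As drawn, C7-C1 drops to a single bond, N8-C7 rises to a double bond, and C4-N9 goes from triple to double.

B: What about the charges?

A: The reactant carries a formal negative charge on N8 and a formal positive charge on N9, and the product carries neither. The product holds a new five-membered ring.

A: As drawn, from left to right, this step is a 1,5-electrocyclisation of an N-vinyl nitrile imine.

B: How high is the barrier, then? And what becomes of that number when the kind of energy, the level or the medium changes?

A: Start with the convention: unless something else is named, barriers are counted from the reactant at its lowest located minimum and given in electronic energy, in the gas phase, at ωB97M-V/def2-TZVP//B3LYP-D3(BJ)/def2-SVP. For this step the calculation finds an 11.4 kcal/mol barrier at ωB97M-V/def2-TZVP//B3LYP-D3(BJ)/def2-SVP in the gas phase, in electronic energy, above the reactant at its lowest located minimum.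

B: Now bring in the zero-point energy.

A: That term gives a 10.8 kcal/mol barrier at ωB97M-V/def2-TZVP//B3LYP-D3(BJ)/def2-SVP in the gas phase, in electronic energy with zero-point energy, above the reactant at its lowest located minimum.

B: And enthalpy?

A: Here the saddle point stands at a 10.2 kcal/mol barrier at ωB97M-V/def2-TZVP//B3LYP-D3(BJ)/def2-SVP in the gas phase, in enthalpy, above the reactant at its lowest located minimum.

B: Then free energy.

A: The computed value is a 12.0 kcal/mol barrier at ωB97M-V/def2-TZVP//B3LYP-D3(BJ)/def2-SVP in the gas phase, in free energy (harmonic, 1 atm), above the reactant at its lowest located minimum.

B: What happens with the treatment of the low modes?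

A: That treatment yields an 11.5 kcal/mol barrier at ωB97M-V/def2-TZVP//B3LYP-D3(BJ)/def2-SVP in the gas phase, in free energy (low modes after Grimme, 1 atm), above the reactant at its lowest located minimum.

B: What does the standard state stand for?

A: The standard state of a free energy for a dissolved species is the reference concentration at which that species is taken to be present.

B: So what does the low-mode value show on that footing?

A: The treatment of the low modes gives an 11.5 kcal/mol barrier at ωB97M-V/def2-TZVP//B3LYP-D3(BJ)/def2-SVP in the gas phase, in free energy (low modes after Grimme, 1 M), above the reactant at its lowest located minimum.

B: Keep the same geometries and vary the level. What comes out?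

A: The barrier in electronic energy above the reactant at its lowest located minimum in the gas phase, always with the saddle point and the minima on both sides as optimised at B3LYP-D3(BJ)/def2-SVP, comes to 14.1 kcal/mol at B3LYP-D3(BJ)/def2-SVP, 13.3 kcal/mol at B3LYP/6-31G(d), 13.2 kcal/mol at B3LYP-D3(BJ)/def2-TZVP, 15.6 kcal/mol at M06-2X/def2-TZVP and 11.4 kcal/mol at ωB97M-V/def2-TZVP.

B: And the continuum models of the medium?

A: Take one medium, then the other. At B3LYP-D3(BJ)/def2-SVP, in electronic energy, the SMD (solvation model based on density) continuum model of acetonitrile in place of the gas phase moves the barrier, counted from the reactant at its lowest located minimum, by 0.6 kcal/mol: the two values count as about the same. At B3LYP-D3(BJ)/def2-SVP, in electronic energy, the SMD (solvation model based on density) continuum model of toluene in place of the gas phase moves the barrier, counted from the reactant at its lowest located minimum, by 0.1 kcal/mol: the two values count as about the same.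

B: Where does the step lead?

A: The step shows a -46.7 kcal/mol reaction energy at B3LYP-D3(BJ)/def2-SVP in the gas phase, in electronic energy, between the minima at the two ends of the path. The calculation also finds a -57.7 kcal/mol reaction energy at ωB97M-V/def2-TZVP//B3LYP-D3(BJ)/def2-SVP in the gas phase, in electronic energy, between the minima at the two ends of the path.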